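Start with what the drawing of `N[C:8](=O)[N@H+:1]([O-:4])[CH3:9]` shows. N1 is a four-coordinate nitrogen with a formal positive charge. It carries a hydrogen, the methyl carbon C9, the carbonyl carbon C8 and the oxygen O4, and O4 holds the formal negative charge. C8 belongs to a urea-type unit: it bears a carbonyl oxygen and a terminal amino group on its other side. The charged pair N1 and O4 are direct neighbours, and the methyl group sits on one of them.

The product `N[C:8](=O)[NH:1][O:4][CH3:9]` has no formal charges. The methyl carbon C9 is now attached to O4, N1 keeps its hydrogen and its link to C8, and O4 still sits on N1. Reading the two drawings side by side, the bond C9-O4 forms and the bond C9-N1 breaks. The methyl group moves from nitrogen to the oxygen next door, with N1, O4 and C9 as the three atoms involved. Nothing else in the skeleton is redrawn.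

That leaves the questions a chemist wants answered about such a shift. How high is the barrier? Where on the way does the top lie? What do C9-O4 and C9-N1 look like at the top, and what do they look like further toward the product end? Does the methyl group pass through any resting place on its way?

Two conventions are needed to read what comes next. On energies: unless something else is named, an energy here is an electronic energy at B3LYP-D3(BJ)/def2-SVP in the gas phase, and a barrier is counted from the minimum at the reactant end of the path. On bonding: bond orders are Wiberg bond orders in the IAO basis.

As for a resting place, the path runs in one stage. There is one saddle point to find, then, and the transition state comes at 37% of the stretch of the path in which the bonds change. In terms of bonding, judged by how far the bond changes have come, the transition state is central.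

At the top the thing to look at is the methyl carbon and its two partners, N1 on one side and O4 on the other. In the computed path, 37% into the stretch of the path in which the bonds change, the electronic energy at B3LYP-D3(BJ)/def2-SVP in the gas phase stands at 59.5 kcal/mol above the minimum at the reactant end of the path; C9-O4 is 1.88 Å long (bond order 0.39), C9-N1 is 1.81 Å long (0.49). The midpoints of the two bond changes are also located: C9-N1 is half changed at 38% of the stretch of the path in which the bonds change, and C9-O4 is half changed at 46% of that stretch.

Now move on toward the product end and look at the same two contacts again, C9 to O4 and C9 to N1, along with the energy at that place. There, 72% into the stretch of the path in which the bonds change, the electronic energy at B3LYP-D3(BJ)/def2-SVP in the gas phase stands at 44.6 kcal/mol above the minimum at the reactant end of the path; C9-O4 is 1.76 Å long (bond order 0.77), C9-N1 is 1.94 Å long (0.13).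

What remains is the height of the climb itself, given by two methods on the same geometry. The path's own level yields a barrier of 59.5 kcal/mol in electronic energy above the minimum at the reactant end of the path at B3LYP-D3(BJ)/def2-SVP in the gas phase. A single-point energy on those structures returns a barrier of 60.0 kcal/mol in electronic energy above the minimum at the reactant end of the path at ωB97M-V/def2-TZVP//B3LYP-D3(BJ)/def2-SVP in the gas phase.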